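Start with what sits on and next to the reacting atoms, and keep the reaction in front of you: `Cl[C:6]1=[CH:5][CH:7]=[CH:8]C1.N#C[C:2]#[C:1]C#N>>N#C[C:2]1=[C:1](C#N)[C@@H:8]2C[C@@:6]1(Cl)[CH:5]=[CH:7]2`. As drawn, from left to right, this step is a Diels-Alder reaction with an alkyne as the dienophile.

What do you see on the ring? The molecule on the left, `Cl[C:6]1=[CH:5][CH:7]=[CH:8]C1`, is a five-membered carbon ring with a chlorine on C6 and a methylene carbon linking C6 to C8. C6 is double-bonded to C5, C5 is single-bonded to C7, and C7 is double-bonded to C8. Which atoms are the ends of this diene? C6 and C8, and as drawn they differ: C6 bears the chlorine and no hydrogen, while C8 bears one hydrogen. C5 and C7, the two inner atoms, bear one hydrogen each.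

And the partner? In `N#C[C:2]#[C:1]C#N`, a triple bond joins C2 and C1, and each of these two carbons carries one cyano group, so both ends of the alkyne bear the same group.

Which bonds change? Two bonds form: C6-C2 and C8-C1. C6-C5 drops to a single bond, and so does C7-C8. C5-C7 rises to a double bond. C2-C1, a triple bond as drawn, ends as a double bond. Does any bond break outright? None does, and no hydrogen moves. At the transition state, C6, C5, C7, C8, C1 and C2 form a ring of six atoms.

What is new in the product? It is bicyclic, with the methylene carbon bridging C6 and C8. C6 now bears the chlorine, C2, C5 and the methylene carbon, and C8 bears its hydrogen, C1, C7 and the methylene carbon.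

Electronic energies in the gas phase, barriers from the separated molecules; both levels on geometries from B3LYP-D3(BJ)/def2-SVP. The barrier of this step: 7.2 kcal/mol at B3LYP-D3(BJ)/def2-SVP; 9.6 kcal/mol at B3LYP-D3(BJ)/def2-TZVP; the move, +2.4 kcal/mol. Eight of ten of the 78 steps of its class computed alike show a move between +1.6 kcal/mol and +3.1 kcal/mol, with a median of +2.5 kcal/mol: this step lies inside that span. Add the class's median to a barrier at B3LYP-D3(BJ)/def2-SVP: in eight of ten or more of these steps the sum lay within 0.9 kcal/mol of the barrier at B3LYP-D3(BJ)/def2-TZVP; on a next step of the class allow for as much. For this step the sum is 9.7 kcal/mol and the barrier at B3LYP-D3(BJ)/def2-TZVP 9.6 kcal/mol: 0.1 kcal/mol apart, within the allowance.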